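Start with what sits on the reacting atoms in `CC[S@@:5]([CH2:1][CH:4]=[CH2:3])=[O:8]>>CC[S:5][O:8][CH2:3][CH:4]=[CH2:1]`. S5 carries three things as drawn: the ethyl group, O8 through a double bond, and C1. C1 is a methylene carbon between S5 and C4. C4 bears one hydrogen and is joined by a double bond to C3, a methylene end. What does this carbon chain carry besides hydrogen? Nothing: C1, C4 and C3 make up an allyl group with no alkyl group or halogen at any of its three positions. The ethyl group is the other carbon group on S5, and it stays there on both sides of the arrow. The reactant is an allyl ethyl sulfoxide, drawn with a defined configuration at S5, and neither structure bears a formal charge.

And the product? Read along its chain: the ethyl group on S5, S5 on O8, O8 on C3, C3 on C4, and C4 joined by a double bond to C1, now the methylene end. S5 is drawn there with no configuration marked. The allyl group is still present, but it now hangs from oxygen, by the carbon at its other end.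

The step drawn here, read from left to right, is a [2,3]-sigmatropic rearrangement of an allylic sulfoxide or selenoxide (the Mislow-Evans type).

What has to happen to get from the left side to the right? One bond forms: C3-O8 is the new bond, between the methylene end and the oxygen. One bond breaks: C1-S5 is lost. Three other bonds change order. C4-C1 rises to a double bond. C3-C4 drops to a single bond. S5-O8 drops to a single bond.

Where do these five changes sit? All of them lie among the same five atoms: S5, O8, C3, C4 and C1. At the saddle point these reacting atoms form a ring of five atoms. The ethyl group keeps all its bonds throughout. How far along the path from sulfoxide to product does that saddle point lie, and where does this step stand among others of its class?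

How far a bond has come means the share that it has made of its change in Wiberg bond order between the path's two ends; energies are electronic, at B3LYP-D3(BJ)/def2-SVP, in the gas phase, counted from the minimum at the reactant end of the path. 13.1 kcal/mol is the barrier, -9.6 kcal/mol the reaction energy. The saddle point has C3-O8 at 2.07 Å (bond order 0.37) and C1-S5 at 2.46 Å (bond order 0.36). 46%: so far, on the mean, the two forming and breaking bonds have come at the saddle point; over 43 steps of the class, computed alike, the median is 45%, and the middle eight tenths run from 39% to 48%: this step lies inside that span. Up to a reaction energy of -10.6 kcal/mol, their median, these steps make up the more downhill half, with saddle points at a median of 42%; the other half at 47%: in this class the bonds have come less far at the saddle points of the more downhill steps; this step is of the less downhill half. Taken class by class, 116 classes computed alike: the classes' saddle points lie at a median of 27% in the third with the most downhill median reaction energies (-107.7 kcal/mol to -31.9 kcal/mol), 40% in the middle third, 51% in the third at the uphill end (-6.0 kcal/mol to +37.8 kcal/mol); this step's class, at -10.6 kcal/mol, belongs to the middle third; for related steps textbooks know this direction, the more downhill the earlier the saddle point, as the Hammond postulate. Eight of ten or more of the steps of this step's class keep within 6 points of its median; allow for as much on a next step of the class; less far the more downhill that next step is. Oxidised sulfur needs a larger basis than def2-SVP. B3LYP-D3(BJ)/def2-SVP puts this step's barrier too low: on the same geometries ωB97M-V/def2-TZVP gives 25.6 kcal/mol. For steps of this kind ωB97M-V/def2-TZVP puts the reaction energy about 10 kcal/mol higher than B3LYP-D3(BJ)/def2-SVP does, which would make it about 0 kcal/mol for this step. At ωB97M-V/def2-TZVP the median reaction energy for this step's class would be about -2 kcal/mol in place of -10.6 kcal/mol. In solution an allylic sulfoxide is as a rule more stable than its sulfenate, so that rearrangement usually runs slightly uphill.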